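`C=[C:5]1[C:1](=O)[NH:6][C:9]1(C)C>>C=[C:5]=[C:9](C)C.O=[C:1]=[NH:6]`

Drawn on the left is a four-membered lactam ring with an exocyclic methylene group and two methyl groups on the ring carbon next to nitrogen. Does the ring nitrogen of the amide group stand at its most negative at the transition state, of the three places along the path?

Two ring bonds break, C1-C5 and C9-N6, and the ring falls apart into a dimethyl-substituted allene, `C=[C:5]=[C:9](C)C`, and isocyanic acid, `O=[C:1]=[NH:6]`. The reactant is `C=[C:5]1[C:1](=O)[NH:6][C:9]1(C)C`. For the allene and the isocyanic acid, at the product end of the path the product molecules lie side by side in one complex.

The IAO charges on the labelled atoms, at B3LYP-D3(BJ)/def2-SVP, in e, each at the reactant end of the path, at the transition state and at the product end: C5 -0.04, -0.07, 0.00; C9 0.15, 0.24, -0.01; N6 -0.36, -0.62, -0.48; C1 0.41, 0.43, 0.52.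

N6 is the ring nitrogen, which bears one hydrogen and sits between the carbonyl carbon and the carbon with the two methyl groups; of the three places it is at the transition state that N6 is most negative: by 0.26 e against the reactant end of the path, by 0.14 e against the product end.

Summed without regard to sign, the charge on the labelled atoms is larger at the transition state than at either end of the path.

Bond by bond, the Wiberg order (IAO basis, at B3LYP-D3(BJ)/def2-SVP) at the reactant end of the path, the transition state, the product end: C1-C5 0.95, 0.51, 0.00; C9-N6 0.95, 0.07, 0.00; C9-C5 0.95, 1.35, 1.87; N6-C1 1.17, 1.63, 1.98.

C9-N6 joins the ring nitrogen to the dimethyl-bearing carbon, and C1-C5 joins the carbonyl carbon to the ring carbon that holds the methylene group. In the calculation, of the bonds that form or break, C9-N6, which breaks, has come furthest at the transition state, 93% of its change in bond order, and C1-C5, which breaks, least, 47%.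

A synchronicity of 1 would mean that the bonds that form or break (C1-C5 and C9-N6) have all gone through the same share of their change in bond order at the transition state; it is 0.67, and the bonds that only change their order are not counted in it.

Reactant end of the path, transition state, product end: in that order, the sum of the Wiberg orders of the changing bonds that end at one atom: N6 (C9-N6 and N6-C1): 2.12, 1.70, 1.98, the transition state's the lowest of the three.

Where a labelled atom with two or more changing bonds is more negative at the transition state than at either end of the path, the sum of these bonds' orders is lowest at the transition state, by 0.10 or more against both ends, in 95 of every 100 such atoms in the steps computed for this set as this one was, neither lowest nor highest by that much in 5, and highest in 0; N6 belongs to the 95 with the lowest sum at the transition state.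

For the opening of the lactam ring through its ring of four reacting atoms, the calculation gives a barrier in electronic energy above the minimum at the reactant end of the path at ωB97M-V/def2-TZVP//B3LYP-D3(BJ)/def2-SVP in the gas phase that comes to 55.7 kcal/mol.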